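`N[C:9](=[O:4])[N:2](O)[C:1](=O)O`

The bond to make is C1-O4 and the bond to break is N2-C1, in the reaction `N[C:9](=[O:4])[N:2](O)[C:1](=O)O>>N/[C:9]([O:4][C:1](=O)O)=[N:2]\O`. The bonds that change in this step: a carbon-oxygen bond forms, a carbon-nitrogen bond breaks, a carbon-nitrogen single bond becomes a double bond and a carbon-oxygen double bond becomes a single bond; the members of its class, steps that start from one molecule, drawn from two public data sets and recomputed here, share this pattern. Of a structure only the changing bonds, and which of them have an atom in common, decide on membership; 10 non-hydrogen atoms is the largest member's size. The reactant is a single open-chain molecule built on a urea skeleton. Its central nitrogen, N2, carries three groups and no hydrogen: a hydroxyl group, the carbonyl carbon C9 and the carbon C1. C9 bears an amino group and is double-bonded to O4, a carbonyl oxygen with no other partner. C1 is the carbon of a carboxylic acid group, with its own carbonyl oxygen and its own hydroxyl group, and its one link to the rest of the molecule is the bond to N2. O4 and C1 share no bond in the reactant; the chain O4, C9, N2, C1 connects them, with two atoms between them. At the saddle point the reacting atoms C1, O4, C9 and N2 form a ring of four atoms. The product is an open-chain molecule again, and what is new in it is the bond C1-O4 and the double bond N2-C9. O4 now bridges C9 and C1, N2 now bears C9 and its hydroxyl group, and C9 bears the amino group, O4 and the double bond to N2. The two barriers are taken from the minimum at the reactant end of the path; one level serves throughout, B3LYP-D3(BJ)/def2-SVP, for geometries and harmonic frequencies too; free energies are for an ideal gas at 1 atm, 298.15 K; in this class one molecule passes through the saddle point. A free energy of activation holds more than the electronic barrier: the changes in zero-point energy and thermal enthalpy, and the entropy change times minus the temperature. For this step the calculation gives 43.4 kcal/mol in electronic energy and 42.9 kcal/mol in free energy: its correction is -0.5 kcal/mol. -2.3 kcal/mol is the median correction over 111 of the class's steps, and -3.1 kcal/mol to -1.1 kcal/mol holds four in five of them; the step told here lies over that range. The rule to carry over: electronic barrier less 2.3 kcal/mol gives the barrier in free energy, within 1.2 kcal/mol for at least four in five counted steps. On this step the rule predicts 41.1 kcal/mol, the calculation finds 42.9 kcal/mol, 1.8 kcal/mol away, outside the margin.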